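I start at the reactant end of the path. Two partners stand there, every bond still as drawn on the left. Here is the whole step: `C/[N+:7]([CH2-:2])=[CH:1]\[C:8](C)=O.CCOC(=O)[C:5]#[CH:3]>>CCOC(=O)[C:5]1=[CH:3][CH2:2][N:7](C)[C@@H:1]1[C:8](C)=O`. As drawn, from left to right, this step is a 1,3-dipolar cycloaddition of an azomethine ylide to an alkyne.

Now I read the left side. In the ylide, N7 carries a formal plus charge. It holds a methyl group, a single bond to C2 and a double bond to C1. C2 is a methylene end with a formal minus charge. C1 bears one hydrogen and the acetyl group, whose carbonyl carbon is C8.

The other partner is an alkyne. C3 is its terminal carbon and bears a hydrogen. C5 bears the ethyl ester group. C5-C3 is a triple bond on the left.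

Now the right side. It holds a five-membered ring with one nitrogen in it. I walk around that ring by labels: N7, C1, C5, C3, C2, and back to N7. Two bonds form: C1-C5 and C2-C3. No bond breaks as drawn. C5-C3 stands as a double bond in the ring, and N7-C1 drops to a single bond. The ester group on C5 and the acetyl group on C1 end up on neighbouring ring atoms. C1 is a stereocentre on the right.

I take the open matters one at a time. I fix my terms now. The level is B3LYP-D3(BJ)/def2-SVP in the gas phase, the energies are given in electronic energy and a barrier is counted from the complex of the two partners, unless something else is named. The bond orders are of Wiberg's kind, in the IAO basis and the charges are IAO charges.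

Where does the transition state lie on this path? Early or late is judged here by the bond orders: on average the two forming bonds have come 19% of their way at the transition state (early under 40%, late over 60%), which makes it early; the place on the way, in per cent of the stretch, is a second measure.

I look at the pair C2 and C3 and the pair C1 and C5. At 19% of the stretch of the path in which the bonds change, the electronic energy at B3LYP-D3(BJ)/def2-SVP in the gas phase is 4.1 kcal/mol above the complex of the two partners, with C1-C5 at 2.70 Å (bond order 0.13), C2-C3 at 2.26 Å (0.29).

How high is the saddle point? The calculation gives a 4.1 kcal/mol barrier in electronic energy above the complex of the two partners at B3LYP-D3(BJ)/def2-SVP in the gas phase, and right beside it stands a 6.6 kcal/mol barrier in electronic energy above the complex of the two partners at ωB97M-V/def2-TZVP//B3LYP-D3(BJ)/def2-SVP in the gas phase.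

Now the two new bonds. Do C2-C3 and C1-C5 change together or one after the other? Along the path C1-C5 lags behind C2-C3.

I put a place on each of them. C2-C3 reaches half of its change at 30% of the stretch of the path in which the bonds change, and C1-C5 reaches half of its change at 61% of that stretch. The path has a single stage.

I go on along the path and look at C1 and C5 again, then at C2 and C3. At 75% of the stretch of the path in which the bonds change, the electronic energy at B3LYP-D3(BJ)/def2-SVP in the gas phase is 32.3 kcal/mol below the complex of the two partners, with C1-C5 at 1.86 Å (bond order 0.74), C2-C3 at 1.55 Å (0.96).

From the point at 75% of that stretch the energy has 31.9 kcal/mol yet to fall to the minimum at the product end of the path. The step has a reaction energy of -64.2 kcal/mol in electronic energy between the minima at the two ends of the path at B3LYP-D3(BJ)/def2-SVP in the gas phase.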